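Look first at which groups sit on the reacting atoms in this reaction: `[CH2:3]=[N+:8]=[N-:9].O=C1C=CC(=O)N1C[CH:7]=[CH2:5]>>O=C1C=CC(=O)N1C[C@H:7]1[N:9]=[N:8][CH2:3][CH2:5]1`. As drawn, from left to right, this step is a 1,3-dipolar cycloaddition of a diazo compound to an alkene. What do you find on the left? One molecule is diazomethane: C3 carries two hydrogens and is doubly bonded to N8, the central nitrogen with the formal plus charge, and the terminal N9 has the formal minus charge. The other molecule is a maleimide, a five-membered ring with two carbonyl groups, and an allyl group sits on its nitrogen. In that allyl group, C5 is the methylene end of the alkene and has two hydrogens, while C7 carries one hydrogen and the methylene link to the imide nitrogen. What do you find on the right? There is one molecule, a pyrazoline, whose five-membered ring runs through C7, N9, N8, C3 and C5. Which bonds are new? C3-C5 forms, and N9-C7 forms. What becomes of the double bonds at the carbons? C3-N8 drops to a single bond, and C5-C7 drops to a single bond. In the product, a double bond joins N9 and N8, and neither nitrogen bears a formal charge. C7 now holds N9, C5, its hydrogen and the methylene link, and it is drawn as a stereocentre. The energies are electronic, in the gas phase; a reaction energy is the difference between the separate, relaxed molecules of the two sides; one set of geometries, optimised at B3LYP-D3(BJ)/def2-SVP, serves both levels. For this step the calculation gives a reaction energy of -36.4 kcal/mol at B3LYP-D3(BJ)/def2-SVP and of -40.5 kcal/mol at ωB97M-V/def2-TZVP: the reaction energy shifts by -4.1 kcal/mol. Over 719 counted steps of this class, the median shift is -5.9 kcal/mol, with eight of ten between -7.4 kcal/mol and -4.4 kcal/mol; among those counted, this step lies over that span. Given a further step of the class, take 5.9 kcal/mol off the value at B3LYP-D3(BJ)/def2-SVP, and the result estimates that step's reaction energy at ωB97M-V/def2-TZVP, allowing 1.5 kcal/mol, that span's farthest reach from its median; the margin is on the shift between the two levels alone, not on how accurate either level is. Applied to this step, the rule turns -36.4 kcal/mol into -42.3 kcal/mol (less 5.9 kcal/mol); the calculation at ωB97M-V/def2-TZVP has -40.5 kcal/mol; the two values lie 1.8 kcal/mol apart, outside the margin.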